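`CC(=O)O/[CH:2]=[CH:4]/COC/[CH:8]=[CH:7]/[CH:9]=[CH2:1]`

C1-C2 and C8-C4 are the two bonds that have to be made in `CC(=O)O/[CH:2]=[CH:4]/COC/[CH:8]=[CH:7]/[CH:9]=[CH2:1]>>CC(=O)O[C@H:2]1[CH2:1][CH:9]=[CH:7][C@H:8]2COC[C@@H:4]21`, and no bond has to break. As drawn, from left to right, this step is an intramolecular Diels-Alder reaction. The reactant is an open-chain ether whose oxygen carries two methylene arms. One arm is joined to C4, and C4 is double-bonded to C2, which bears an acetoxy group; this end of the molecule is an enol ester. The other arm is joined to C8, the inner terminus of a conjugated diene that runs from C8 through C7 and C9 to the methylene end C1. The reacting termini are thus C1 and C8 on the diene, and C2 and C4 on the enol ester. Both double bonds nearest the ether link, C2-C4 and C7-C8, are drawn E. On the product side C2-C4 drops to a single bond, as do C1-C9 and C7-C8, while C9-C7 rises to a double bond. The product is a bicyclic ether: a six-membered carbocycle with one double bond shares an edge with a five-membered ring that holds the oxygen. C1-C2 and C8-C4 both lie in the carbocycle, and C8-C4 is the edge shared by the two rings. C2, C4 and C8 are drawn as stereocentres in the product. Everything here is at B3LYP-D3(BJ)/def2-SVP in the gas phase, the geometries and harmonic frequencies too; throughout this class one molecule becomes another; both reaction energies are taken between the reactant and the product, each at its lowest located minimum, the reactant side's energy being taken off the product side's; each species counts as an ideal gas at 1 atm, 298.15 K. This step's reaction energy is -33.7 kcal/mol in electronic energy and -26.0 kcal/mol in free energy: a correction of +7.7 kcal/mol. Zero-point energy and thermal enthalpy give +2.4 kcal/mol of the correction, the entropy term +5.3 kcal/mol. Taking every class together, over 14,077 computed steps in which one molecule becomes another, none larger than 26 non-hydrogen atoms, around a median of 0.0 kcal/mol, four in five of the corrections lie from -1.7 kcal/mol to +2.8 kcal/mol; without a class to go by, the estimate is the electronic reaction energy itself, give or take 2.8 kcal/mol. In this class by itself 360 steps are counted: a median correction of +7.5 kcal/mol, with four in five from +6.3 kcal/mol to +9.1 kcal/mol; this step's own correction lies inside that range. On a further step of the class the estimate of the reaction energy in free energy is its electronic reaction energy plus 7.5 kcal/mol, give or take 1.6 kcal/mol (how far that range reaches from its median); both margins are on the correction between the two kinds of energy, neither on the level's own error. Worked on this step, the rule by the count of molecules keeps -33.7 kcal/mol; computed: -26.0 kcal/mol; 7.7 kcal/mol apart, outside the count's margin of 2.8 kcal/mol. The class's rule yields -33.7 kcal/mol plus 7.5 kcal/mol, that is -26.2 kcal/mol, and leaves 0.2 kcal/mol to the computed -26.0 kcal/mol: inside the class's margin of 1.6 kcal/mol; of the two the class's rule lands nearer.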